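A: Begin with the drawing, `C[CH2:6]/[C:2](N)=[NH+]\[C-:1](C)C>>C/[CH:6]=[C:2](\N)N[CH:1](C)C`. C1 carries a formal negative charge and two methyl groups, and it is bonded to a nitrogen that carries a formal positive charge and a hydrogen. That nitrogen is doubly bonded to C2, which also bears an amino group. C6 is bonded to C2, to a methyl group and to H6.

B: Which bonds have to change?

A: C6-H6 breaks and C1-H6 forms. C2-C6 rises to a double bond, and the nitrogen to C2 bond is drawn single in the product. Both formal charges are gone in the product `C/C=C(\N)NC(C)C`.

B: What ring do the reacting atoms make at the saddle point?

A: A ring of five atoms: C6, H6, C1, the nitrogen and C2.

B: What would somebody say who has only the drawing?

A: A forecaster reasoned that a charge-separated reactant should lie high in energy and that the neutral product should lie low. It reasoned that the saddle point should therefore look like the reactant. The forecaster pictured C1 as a strong base placed close to the hydrogen that it takes, so it expected a low barrier. It thought that the small ring would force a bent arrangement of C6, H6 and C1 and that this would add something to the barrier. The forecaster argued that the methyl groups on C1 should make that carbon more eager for the hydrogen, and it thought that the methyl group on C6 would help the emerging double bond.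

B: And for the geometry?

A: The forecaster expected the breaking bond to be stretched moderately and expected the forming contact to remain long. It concluded that the breaking bond would have given up a greater share of its bond order than the forming bond would have taken on.

B: Then the saddle point. How long are the two contacts to H6?

A: The calculation gives this comparison: C1-H6 at the transition state, 1.64 Å, is longer than C6-H6, 1.31 Å.

B: On the breaking bond?

A: On C6-H6: the blind forecast of 1.32 Å for C6-H6 at the transition state is 0.01 Å longer than the calculated value and counts as a hit.

B: On the forming one?

A: On C1-H6: the forecast of 1.45 Å for C1-H6 is 0.19 Å shorter than the calculated value.

B: Lengths are one measure. What about bond orders?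

A: A word on terms: by bond order is meant the Wiberg bond order in the IAO basis, by charge the IAO charge, at B3LYP-D3(BJ)/def2-SVP on the data set's geometries. The calculation gives a bond order of 0.57 for C6-H6 at the transition state and a bond order of 0.34 for C1-H6. On how far each has come: C6-H6 stands at 39% of its change in bond order, and C1-H6 stands at 37% of its change in bond order.

B: And the comparison of the two?

A: On the two changing bonds: the blind forecast that C6-H6 would be further along than C1-H6 at the transition state stays open: the calculation does not settle it.

B: What does the carbon-carbon bond show?

A: The calculation gives a bond order of 1.20 for C2-C6 at the transition state.

B: Where does the charge sit among the three atoms of the transfer?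

A: The calculation finds C1 with a charge of -0.13 e, H6 with a charge of 0.14 e and C6 with a charge of -0.31 e.

B: Which side does the saddle point look like?

A: By the calculated bond orders, on average the two forming and breaking bonds stand at 38% of their change in bond order, and the transition state is early.

B: Now the energies. What is the convention?

A: For the energies, what follows is electronic energy at B3LYP-D3/TZVP in the gas phase wherever nothing else is named, with each barrier counted from the reactant as the data set optimised it on its own. The RGD1 data set reports no path followed from this saddle point at a DFT level; it assigned the saddle point to this reaction with a trained classifier; the energies, at B3LYP-D3/TZVP, are the set's own, and the bond orders and charges are ours, at B3LYP-D3(BJ)/def2-SVP on the set's geometries. The data set lists this step in the opposite direction: the side told here as the reactant is the one that it lists as the product, and the barrier told here is counted from the data set's own energies of the saddle point and of that side.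

B: How high is the barrier?

A: The calculation gives a barrier in electronic energy at B3LYP-D3/TZVP in the gas phase (above the reactant as the data set optimised it on its own) that comes to 16.4 kcal/mol.

B: And the verdict?

A: On the barrier: the blind forecast of 9.0 kcal/mol for the barrier in electronic energy at B3LYP-D3/TZVP in the gas phase (above the reactant as the data set optimised it on its own) lies 7.4 kcal/mol under the calculated value.

B: How do the two sides compare?

A: The calculation gives a reaction energy in electronic energy at B3LYP-D3/TZVP in the gas phase (between the molecules of the two sides, each as the data set optimised it on its own) that comes to -35.5 kcal/mol.

B: And the way back?

A: For the back reaction the calculation gives a 51.9 kcal/mol reverse barrier in electronic energy at B3LYP-D3/TZVP in the gas phase (above the product as the data set optimised it on its own).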